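What can be trusted before any number? The drawing. The diene `[CH2:9]=[CH:5][C:4](=[CH2:7])Br` carries its bromine on C4. C4 is bonded to C5 and to the methylene end C7, and C5 is bonded to the other methylene end, C9. The bromine therefore stands on the atom next to C7, while C5 lies between C4 and C9. The aldehyde `[O:8]=[CH:3]c1cccs1` has a thiophene ring and a hydrogen on the carbonyl carbon C3, whose double bond runs to O8.

What has to be settled next is which end of the diene meets which atom of the carbonyl group. Two bonds form in every case, and at the transition state the reacting atoms form a ring of six atoms. On the meta paths C7-C3 and C9-O8 form, as in `Br[C:4]([CH:5]=[CH2:9])=[CH2:7].c1csc([CH:3]=[O:8])c1>>Br[C:4]1=[CH:5][CH2:9][O:8][C@H:3](c2cccs2)[CH2:7]1`. On the para paths C9-C3 and C7-O8 form, as in `Br[C:4]([CH:5]=[CH2:9])=[CH2:7].c1csc([CH:3]=[O:8])c1>>Br[C:4]1=[CH:5][CH2:9][C@H:3](c2cccs2)[O:8][CH2:7]1`. In both, C3-O8 drops to a single bond, C4-C5 rises to a double bond, and C4-C7 and C5-C9 drop to single bonds. Each of these two sets of bonds goes by two names, endo and exo. The meta products `Br[C:4]1=[CH:5][CH2:9][O:8][C@H:3](c2cccs2)[CH2:7]1` and `Br[C:4]1=[CH:5][CH2:9][O:8][C@@H:3](c2cccs2)[CH2:7]1` are mirror images, as are the para products `BrC1=CC[C@H](c2cccs2)OC1` and `BrC1=CC[C@@H](c2cccs2)OC1`. The drawn configuration at C3 is arbitrary, since each path, endo or exo, gives both enantiomers of its product.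

What might one predict from these drawings alone? The forecaster reasoned that the bromine on C4 would donate a lone pair into the diene and would enlarge the frontier orbital at C7. The forecaster thought that C7 would be the better end to attack the carbonyl carbon C3. The forecaster reasoned that the bromine would then help to carry the positive character spread over the diene fragment. It expected C9 to be the weaker attacking end, with the bromine out of position to help. The forecaster expected that both meta paths would lie below both para paths. The forecaster thought that the thienyl ring in the endo arrangement would make contact with the pi system of the diene, and that this would lower the endo transition state slightly for each regiochemistry. The forecaster judged that this effect would be secondary, and that the endo and exo ordering would nest inside the split between meta and para.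

Energies are given in electronic energy at ωB97M-V/def2-TZVP//B3LYP-D3(BJ)/def2-SVP in the gas phase, unless something else is named, and a barrier is counted from the separated molecules. As to the four barriers, the blind forecast that the barriers would rise in the order the endo meta path, the exo meta path, the endo para path and the exo para path holds as far as the calculation tells them apart: in rising order of the barrier in electronic energy above the separated molecules at ωB97M-V/def2-TZVP//B3LYP-D3(BJ)/def2-SVP in the gas phase: the endo meta path, 25.3 kcal/mol; the exo meta path, 27.7 kcal/mol, and the endo para path, 27.9 kcal/mol, about the same; the exo para path, 29.6 kcal/mol. The calculation gives a range of 4.3 kcal/mol between the lowest and the highest value of the barrier in electronic energy above the separated molecules at ωB97M-V/def2-TZVP//B3LYP-D3(BJ)/def2-SVP in the gas phase in the series.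

What does the endo or exo choice come to on the meta side? The endo meta path is favoured over the exo meta path, of the paths computed: the barrier in electronic energy above the separated molecules at ωB97M-V/def2-TZVP//B3LYP-D3(BJ)/def2-SVP in the gas phase of the endo meta path lies 2.4 kcal/mol below that of the exo meta path. And the choice of regiochemistry within the endo pair? Here the barrier in electronic energy above the separated molecules at ωB97M-V/def2-TZVP//B3LYP-D3(BJ)/def2-SVP in the gas phase of the endo para path lies 2.6 kcal/mol above that of the endo meta path.

A barrier alone leaves open what the saddle points look like, and a sceptic wants to see the new bonds. The bond orders are of Wiberg's kind, in the IAO basis, at B3LYP-D3(BJ)/def2-SVP. The first structure has 2.11 Å for C7-C3 and 1.92 Å for C9-O8 at the transition state of the endo meta path, with a synchronicity of 1.00 at the transition state of the endo meta path. At the transition state of the endo meta path, C9-O8 and C7-C3 are about equally far along, and on average the two forming bonds stand at 44% of their change in bond order at the transition state of the endo meta path. The next structure has 2.11 Å for C9-C3 and 1.92 Å for C7-O8 at the transition state of the endo para path, with a synchronicity of 0.97 at the transition state of the endo para path. C7-O8 and C9-C3 are about equally far along at the transition state of the endo para path. The third carries 2.19 Å for C9-C3 and 1.88 Å for C7-O8 at the transition state of the exo para path, with a synchronicity of 0.92 at the transition state of the exo para path. On average the two forming bonds stand at 44% of their change in bond order at the transition state of the exo para path. The fourth carries 2.15 Å for C7-C3 and 1.92 Å for C9-O8 at the transition state of the exo meta path, with a synchronicity of 0.98 at the transition state of the exo meta path. C9-O8 and C7-C3 are about equally far along at the transition state of the exo meta path.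

Where on the path do these saddle points stand? The transition state is central in all four paths.

What of the products themselves? In rising order of the reaction energy in electronic energy between the separate, relaxed molecules of the two sides at ωB97M-V/def2-TZVP//B3LYP-D3(BJ)/def2-SVP in the gas phase: the exo meta path, -24.2 kcal/mol, and the exo para path, -24.0 kcal/mol, and the endo meta path, -23.6 kcal/mol, and the endo para path, -23.3 kcal/mol, about the same. Within each regiochemistry, the gap between the endo and exo reaction energies can only come from the conformers computed.

One more question remains: what barriers does the level of the geometries give on its own? The calculation has a 19.7 kcal/mol barrier in electronic energy above the separated molecules at B3LYP-D3(BJ)/def2-SVP in the gas phase on the endo meta path. Beside it stands a 22.0 kcal/mol barrier in electronic energy above the separated molecules at B3LYP-D3(BJ)/def2-SVP in the gas phase on the exo meta path. Next comes a 22.3 kcal/mol barrier in electronic energy above the separated molecules at B3LYP-D3(BJ)/def2-SVP in the gas phase on the endo para path. The remaining value is a 24.0 kcal/mol barrier in electronic energy above the separated molecules at B3LYP-D3(BJ)/def2-SVP in the gas phase on the exo para path.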